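`CC(C)(C1OCCO1)[c:4]1[n:1][s:8][c:9](=O)[o:7]1>>CC(C)(C1OCCO1)[C:4]#[N+:1][S-:8].O=[C:9]=[O:7]`

`CC(=O)C(C)(C)[c:4]1[n:1][s:8][c:9](=O)[o:7]1>>CC(=O)C(C)(C)[C:4]#[N+:1][S-:8].O=[C:9]=[O:7]`

Taken from left to right as drawn, the one reaction is a loss of carbon dioxide from a 1,3,4-oxathiazol-2-one to a nitrile sulfide and so is the other.

The single change is one group: the 1,3-dioxolan-2-yl member has a five-membered ring with two oxygen atoms, attached through the carbon between them, where the acetyl member has an acetyl group, attached through its carbonyl carbon. On the left-hand side of each reaction stands one molecule, built on a five-membered ring of C4, N1, S8, C9 and O7, with an exocyclic oxygen on C9. On the right-hand side stand two molecules: an open chain of C4, N1 and S8, with a positive formal charge on N1 and a negative one on S8, and carbon dioxide, made up of C9, O7 and that exocyclic oxygen. In both members C4-O7 and S8-C9 break, and the ring is gone. C4-N1, a ring bond on the left-hand side, is drawn as a triple bond on the right-hand side, and C9-O7 rises to a double bond. On both sides the changed group is bonded to the carbon attached to C4, so one carbon lies between the group and C4.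

The four reaction energies are electronic energies, computed at B3LYP-D3(BJ)/def2-SVP; for both members the reaction energy is taken between the separate, relaxed molecules of the two sides, right-hand side less left-hand side; lower means more negative or less positive, and a lower member is named only where the two differ by more than 1.0 kcal/mol; the same structures, those optimised in the gas phase, are used in both media. The reaction energies in the gas phase are 14.2 kcal/mol (the 1,3-dioxolan-2-yl member) and 16.4 kcal/mol (the acetyl member); the difference comes to 2.2 kcal/mol, and the lower value belongs to the 1,3-dioxolan-2-yl member. In a conductor-like polarizable continuum model of acetonitrile the 1,3-dioxolan-2-yl member shows a reaction energy of 12.2 kcal/mol, the acetyl member one of 13.7 kcal/mol; the 1,3-dioxolan-2-yl member's reaction energy is the lower of the two, by 1.5 kcal/mol. On paper, the acetyl member's reaction forwards and the 1,3-dioxolan-2-yl member's backwards add up to an exchange, whose energy is the acetyl member's reaction energy less the 1,3-dioxolan-2-yl member's. Putting the conductor-like model of acetonitrile in place of the gas phase shifts the 1,3-dioxolan-2-yl member's reaction energy by -2.0 kcal/mol and the acetyl member's by -2.7 kcal/mol: the difference goes from +2.2 kcal/mol to +1.5 kcal/mol, a change of 0.7 kcal/mol. From 157 reactions of this class 189 pairs were formed and counted: by size, reaction energies shift by 2.4 kcal/mol in the median and differences change by 0.3 kcal/mol; eight in ten differences change by no more than 0.8 kcal/mol; ranking is possible in the gas phase for 50 pairs: in the conductor-like model of acetonitrile the ranking comes out the same in 33, opposite in none, too close to call in 17; this pair was itself counted. If a further pair from the class is to be judged, the difference in the gas phase serves as the estimate in the conductor-like model of acetonitrile, to within 0.8 kcal/mol eight times out of ten; the ranking is kept in 33 of 50 ranked pairs; one reaction energy alone shifts by 2.4 kcal/mol in the median, at least double the 0.3 kcal/mol of a difference; the 0.8 kcal/mol reflects how the differences scatter, not how accurate the continuum model is. The rule, applied to this pair, misses by 0.7 kcal/mol, within the 0.8 kcal/mol allowed; in the gas phase as in the conductor-like model of acetonitrile, the lower reaction energy belongs to the 1,3-dioxolan-2-yl member.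

How often such an estimate holds was counted on some computed cases of the class; for further cases it may hold less often.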